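How high is the barrier for the step that carries an iodoimidazole onto a copper centre? The partners are an iodoimidazole and a bipyridine copper methoxide complex: `Cc1cc(F)c(-c2n(-c3ccc(Cl)cc3)cn[c:3]2[I:4])c(F)c1.[Cu:1]<-1([O:2]C)<-[n]2c(cccc2)-c2cccc[n]12>>[Cu:1]<-1([c:3]2ncn(c2-c2c(cc(C)cc2F)F)-c2ccc(Cl)cc2)(<-[n]2c(-c3cccc[n]31)cccc2)([I:4])[O:2]C`. A neural network potential named OrbMol v2 yielded both geometries and energies. In the iodoimidazole, C3 belongs to the imidazole ring and carries I4. The neighbouring ring carbon holds a phenyl group with fluorine on both ortho carbons and a methyl group at the para carbon, and the next ring nitrogen holds a para-chlorophenyl group. The ligands on Cu1 at the start include bipyridine and methoxide. Both bipyridine nitrogens sit on Cu1, and O2 carries a methyl group. What happens here is an oxidative addition of an aryl halide to a neutral copper complex. By the drawing, Cu1-C3 and Cu1-I4 form, and C3-I4 breaks. In the end structure C3, I4 and O2 all sit on Cu1, and the bipyridine stays in place.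

How do the partners lie at the start? At the start the two molecules form a single complex; the aryl halide is not yet bound to Cu1 at the start, and its approach is part of the climb. Which spin state applies? The complex was treated as a singlet throughout. How far has C3-I4 stretched at the saddle point? At the saddle point C3-I4 comes to 2.34 Å; it is 2.06 Å before the step and 3.09 Å after the step. How do the new bonds at the metal stand? At the saddle point Cu1-C3 is 2.04 Å, after the step 1.87 Å, and at the saddle point Cu1-I4 is 2.56 Å, after the step 2.50 Å. What happens to the angles at Cu1 and to the bond to the methoxide oxygen? The angle C3-Cu1-I4 is 60° in the transition state and 89° after the step, and at the transition state the angle O2-Cu1-C3 is 97°, after the step 88°. Cu1-O2 is 1.92 Å at the saddle point and 1.84 Å after the step.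

OrbMol v2 aims to copy ωB97M-V/def2-TZVPD; a small network trained at this level on similar steps corrected the electronic energies. Where, then, do the saddle point and the end of the step stand in energy? Gas-phase electronic energy is meant, counted from the first minimum. The step has a 22.2 kcal/mol barrier. A single arrangement and conformer of the partners was followed, and a lower one may exist. The step ends 13.3 kcal/mol above its start. The earlier and later steps of the cycle were left out. Copper holds one nitrogen of the chelating ligand only loosely at the end of this step.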